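Which bonds change between which atoms in the step `Brc1ccc(/[CH:2]=[CH:7]/[O:5][CH2:4][C:3]#[CH:8])cc1>>Brc1ccc([C@H:2]([CH:8]=[C:3]=[CH2:4])[CH:7]=[O:5])cc1`, and what do the reacting atoms bear once it is over?

The structures answer this directly. On the left, C2 bears a para-bromophenyl ring and one hydrogen and is double-bonded to C7. C7 bears one hydrogen and the ether oxygen O5. O5 links C7 to the methylene carbon C4, and C4 carries C3, the inner carbon of a carbon-carbon triple bond whose outer carbon, C8, bears one hydrogen. The bromine sits on the aromatic ring, para to C2, and no bond to it changes. Read along the bonds, C2, C7, O5, C4, C3 and C8 make an open chain of six atoms, with C2 and C8 as its two ends.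

The step drawn here, read from left to right, is a propargyl Claisen-type [3,3]-sigmatropic rearrangement to an allene.

One bond forms and one breaks. The new bond is C2-C8, which joins the two ends of the chain. O5-C4, the middle bond of the chain, breaks in the same step. The four other bonds of the chain change their order. C7-O5 rises to a double bond, and C4-C3 rises to a double bond. C2-C7 drops to a single bond, and C3-C8 passes from a triple to a double bond. At the saddle point the reacting atoms form a ring of six atoms.

New in the product are an aldehyde group and an allene. The aldehyde group is C7, with its hydrogen and a double bond to O5. The allene runs from C8 through C3 to C4, which ends it as a methylene group. C2 is drawn as a stereocentre and bears the para-bromophenyl ring, one hydrogen, C7 and C8.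

B3LYP-D3(BJ)/def2-SVP for energies, geometries and harmonic frequencies alike, an ideal gas at 298.15 K and 1 atm; in this class one molecule passes through the saddle point, and barriers count from the reactant at its lowest located minimum. Added here are the changes in zero-point energy and thermal enthalpy and the entropy term, which is minus the temperature times the change in entropy. In electronic energy 26.8 kcal/mol, in free energy 26.0 kcal/mol: this reaction's correction comes to -0.8 kcal/mol. 177 reactions of the class are counted: their median correction is -0.6 kcal/mol, and four of five run from -1.4 kcal/mol to +0.5 kcal/mol; here it lies inside that range. Taking 0.6 kcal/mol off the electronic barrier of each of these reactions gave the one in free energy to within 1.1 kcal/mol in at least four cases in five: the margin to keep. For this reaction the median correction gives 26.2 kcal/mol, the computed barrier 26.0 kcal/mol: a gap of 0.2 kcal/mol, inside the margin.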